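`CC(=O)O/[CH:9]=[CH:5]/[C:8](C)=[CH2:4].O=[N+]([O-])[C:3]#[C:1]C(F)(F)F>>CC(=O)O[C@@H:9]1[CH:5]=[C:8](C)[CH2:4][C:1](C(F)(F)F)=[C:3]1[N+](=O)[O-]`

`CC/[CH:9]=[CH:5]/[C:8](C)=[CH2:4].O=[N+]([O-])[C:3]#[C:1]C(F)(F)F>>CC[C@H:9]1[CH:5]=[C:8](C)[CH2:4][C:1](C(F)(F)F)=[C:3]1[N+](=O)[O-]`

The two reactions drawn here belong to one class: read from left to right, each is a Diels-Alder reaction with an alkyne as the dienophile.

The single change between the two structures is the group on C9: the acetoxy member carries an acetoxy group there, attached through its ester oxygen, and the ethyl member carries an ethyl group, attached through its methylene carbon. Each diene is an open chain of four carbons, with the double bonds C4-C8 and C5-C9 joined by the single bond C8-C5. C4 is a methylene end, C8 bears a methyl group, C5 bears one hydrogen, and C9 bears one hydrogen and the varied group. The dienophile, the same molecule in both reactions, is an alkyne: its triple bond C1-C3 carries a trifluoromethyl group on C1 and a nitro group on C3. In both reactions two bonds form, C4-C1 and C9-C3, and no bond breaks outright. C8-C5 rises to a double bond, C4-C8 drops to a single bond, and C5-C9 drops to a single bond. C1-C3 is a double bond in the product. The varied group stands directly on a reacting atom: C9 gains the new bond to C3. Each product is a six-membered carbon ring, running C9, C5, C8, C4, C1, C3, with the ring double bonds C8-C5 and C1-C3. In it, C4 is a ring methylene between C8 and C1, and C9 is a ring carbon bearing one hydrogen and the varied group.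

One set of geometries, from B3LYP-D3(BJ)/def2-SVP, serves both levels; the kind of energy and the medium stay the same throughout: electronic energy, in the gas phase; a gap is called only where it is larger than 1.0 kcal/mol; the zero of both barriers is the separated molecules.

The barriers at M06-2X/def2-TZVP are 4.0 kcal/mol for the acetoxy member and 5.0 kcal/mol for the ethyl member: 1.0 kcal/mol apart, and so too close to call.

For the acetoxy member the barrier at ωB97M-V/def2-TZVP is 5.0 kcal/mol, for the ethyl member it is 6.3 kcal/mol; the gap is 1.3 kcal/mol, and the lower barrier is the acetoxy member's.

Going from M06-2X/def2-TZVP to ωB97M-V/def2-TZVP, the barrier of the acetoxy member moves by +1.0 kcal/mol, that of the ethyl member by +1.3 kcal/mol; the gap between the two, counted as the ethyl member's barrier less the acetoxy member's, changes from +1.0 kcal/mol to +1.3 kcal/mol, by 0.3 kcal/mol.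

Taking the counted pairs of the class together, 248 pairs of 278 reactions, barriers move by 0.4 kcal/mol in the median, gaps by 0.2 kcal/mol, each taken without its sign; in eight of ten pairs the gap moves by 0.4 kcal/mol at most; where the gap is called at M06-2X/def2-TZVP, in 150 pairs, the order holds at ωB97M-V/def2-TZVP in 142, turns in none and is too close to call in 8; the class's count takes in this pair too.

Where a further pair of the class comes in, take the gap at M06-2X/def2-TZVP as the estimate of the gap at ωB97M-V/def2-TZVP, usually to within 0.4 kcal/mol; a barrier by itself moves by 0.4 kcal/mol in the median, at least twice as far as a gap (0.2 kcal/mol); these numbers leave aside how near either level comes to the truth.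

Worked on this pair: a move of 0.3 kcal/mol, within the allowance of 0.4 kcal/mol; too close to call at M06-2X/def2-TZVP, the pair's order is called at ωB97M-V/def2-TZVP: the acetoxy member has the lower barrier.

How often such an estimate holds was counted on some computed cases of the class; for further cases it may hold less often.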